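`CN(C)[C:2]([O:6][C@@H:1](C(F)F)[CH:9]=[CH2:7])=[CH2:8]`

Start with what hangs on the reacting atoms. C2 carries a dimethylamino group and the oxygen O6, and a double bond joins it to C8, a methylene end. O6 leads on to C1, a stereocentre that bears one hydrogen, a difluoromethyl group and a vinyl group made of C9 and C7, with C7 as the second methylene end. So the molecule is an open chain running C8, C2, O6, C1, C9, C7, with a carbon-carbon double bond at each end of it. As drawn, the reaction is `CN(C)[C:2]([O:6][C@@H:1](C(F)F)[CH:9]=[CH2:7])=[CH2:8]>>CN(C)[C:2](=[O:6])[CH2:8][CH2:7]/[CH:9]=[CH:1]/C(F)F`.

A synthetic chemist reads that chain as the skeleton of a Claisen rearrangement. The two methylene ends meet: C8-C7 forms. In the same step O6-C1 breaks, so the oxygen leaves the carbon that bears the difluoromethyl group. On the amine side, C2-O6 rises to a double bond and C8-C2 drops to a single bond, so C2 ends up as the carbonyl carbon of a dimethylamide group. On the other side, C1-C9 rises to a double bond and C9-C7 drops to a single bond. C1 is then a doubly bonded carbon and is no stereocentre any more. The product as drawn is again an open chain: the dimethylamide group, the two methylene groups C8 and C7, then the trans double bond between C9 and C1, with the difluoromethyl group on C1. The transition state is a chair, and in it C1, O6, C2, C8, C7 and C9 form a ring of six atoms.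

Energies are electronic, at B3LYP-D3(BJ)/def2-SVP; the barrier is counted from the minimum at the reactant end of the path; each number in a solvent rests on single points at the gas-phase geometries and is set against the gas phase; 0.5 kcal/mol or less counts as about the same. The calculation gives this rearrangement a barrier of 19.1 kcal/mol in the gas phase. For acetonitrile, the conductor-like model lowers the barrier by 0.4 kcal/mol; SMD lowers it by 0.5 kcal/mol: both count as about the same as in the gas phase. For toluene, the conductor-like model lowers the barrier by 0.2 kcal/mol; SMD lowers it by 0.6 kcal/mol: the first counts as about the same as in the gas phase. In the conductor-like model the barrier comes out about the same in acetonitrile and in toluene: 0.2 kcal/mol apart. The difluoromethyl group stays on C1 from start to end, and the dimethylamino nitrogen stays on C2. By charge is meant the IAO charge. The labelled atoms are the carbons C1, C2, C7, C8 and C9 and the oxygen O6 as drawn: C8-C7 forms, O6-C1 breaks, C2-O6 and C1-C9 each rise to a double bond, and C8-C2 and C9-C7 each drop to a single bond. At the transition state the labelled atoms bear about as much charge, signs aside, as at the reactant end of the path. Of every 100 steps computed alike whose labelled atoms bear about as much charge, signs aside, at the transition state, acetonitrile in the conductor-like model lowers the barrier in 54, leaves it about the same in 33 and raises it in 13: this step is one of the 33 with about the same barrier; in SMD acetonitrile leaves this step's barrier about the same.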